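`COc1ccc([C:2]#[N+:5][CH-:9]/[CH:7]=[N:1]/C)cc1`

A: The bond to make is C2-N1, in this step: `COc1ccc([C:2]#[N+:5][CH-:9]/[CH:7]=[N:1]/C)cc1>>COc1ccc(-[c:2]2[n:1](C)[cH:7][cH:9][n:5]2)cc1`. Nothing breaks outright. C2-N5 is drawn triple on the left and double on the right, C7-N1 drops to a single bond, and C9-C7 rises to a double bond.

B: Read me the left side.

A: The open chain runs C2, N5, C9, C7, N1. C2 carries the methoxyphenyl ring, N1 carries a methyl group, N5 has the positive formal charge and C9 the negative one. The two ends of that chain join, so a ring closes. The product holds a five-membered ring.

B: And the name of the step?

A: The step drawn here, read from left to right, is a ring closure of a C-imidoyl nitrile ylide to an imidazole.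

B: Then the questions. How high is the saddle point on the way from the open chain to the ring? And if one saddle point can be quoted as several barriers, which number is meant when somebody says "the barrier"?

A: We need a convention before any number: unless the sentence names something else, read every energy as electronic energy at ωB97M-V/def2-TZVP on geometries from B3LYP-D3(BJ)/def2-SVP in the gas phase and every barrier as measured from the minimum at the reactant end of the path.

B: Begin with the bare electronic energy.

A: The calculation gives a barrier of 4.0 kcal/mol in electronic energy above the minimum at the reactant end of the path at ωB97M-V/def2-TZVP//B3LYP-D3(BJ)/def2-SVP in the gas phase.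

B: Now put the zero-point energy on top of it.

A: That version of the climb comes out as a barrier of 3.5 kcal/mol in electronic energy with zero-point energy above the minimum at the reactant end of the path at ωB97M-V/def2-TZVP//B3LYP-D3(BJ)/def2-SVP in the gas phase.

B: And enthalpy?

A: The enthalpy version is a barrier of 3.1 kcal/mol in enthalpy above the minimum at the reactant end of the path at ωB97M-V/def2-TZVP//B3LYP-D3(BJ)/def2-SVP in the gas phase.

B: Does the shift between those two kinds have a size of its own?

A: Yes: at B3LYP-D3(BJ)/def2-SVP in the gas phase, enthalpy in place of electronic energy moves the barrier, counted from the minimum at the reactant end of the path, by 0.9 kcal/mol: the two values count as about the same.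

B: Free energy next, with the low modes left harmonic.

A: In that treatment the step has a barrier of 3.8 kcal/mol in free energy (harmonic, 1 atm) above the minimum at the reactant end of the path at ωB97M-V/def2-TZVP//B3LYP-D3(BJ)/def2-SVP in the gas phase.

B: And the shift for free energy?

A: At B3LYP-D3(BJ)/def2-SVP in the gas phase, free energy (harmonic, 1 atm) in place of electronic energy moves the barrier, counted from the minimum at the reactant end of the path, by 0.2 kcal/mol: the two values count as about the same.

B: Now the low modes after Grimme.

A: With that treatment the step has a barrier of 3.8 kcal/mol in free energy (low modes after Grimme, 1 atm) above the minimum at the reactant end of the path at ωB97M-V/def2-TZVP//B3LYP-D3(BJ)/def2-SVP in the gas phase.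

B: One term is left, the standard state. What is it?

A: The standard state is the reference to which a free energy is referred: a fixed concentration for a dissolved species, a fixed pressure for a gas.

B: Change it, then, for both treatments of the low modes.

A: The harmonic treatment now has a barrier of 3.8 kcal/mol in free energy (harmonic, 1 M) above the minimum at the reactant end of the path at ωB97M-V/def2-TZVP//B3LYP-D3(BJ)/def2-SVP in the gas phase. With the low modes after Grimme the step has a barrier of 3.8 kcal/mol in free energy (low modes after Grimme, 1 M) above the minimum at the reactant end of the path at ωB97M-V/def2-TZVP//B3LYP-D3(BJ)/def2-SVP in the gas phase.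

B: Where does the step lead?

A: The step has a reaction energy of -64.6 kcal/mol in electronic energy between the minima at the two ends of the path at ωB97M-V/def2-TZVP//B3LYP-D3(BJ)/def2-SVP in the gas phase. The step also has a reaction energy of -57.5 kcal/mol in electronic energy between the minima at the two ends of the path at B3LYP-D3(BJ)/def2-SVP in the gas phase.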